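In `C[C@:6]12[CH:11]=[CH:1][C@H:5]([C:7](=O)[O:9]1)[CH:4]=[C:10]2CO>>C[c:6]1[cH:11][cH:1][cH:5][cH:4][c:10]1CO.O=[C:7]=[O:9]` the bonds that have to break are C5-C7 and C6-O9, and no two atoms that are unbonded in the reactant become bonded. The step drawn here, read from left to right, is a retro-Diels-Alder loss of carbon dioxide from the bicyclic adduct of a 2-pyrone and an alkyne. The reactant `C[C@@:6]12[CH:11]=[CH:1][C@@H:5]([CH:4]=[C:10]1CO)[C:7](=O)[O:9]2` is a bicycle with two bridgehead carbons, C5 and C6, linked by three bridges of two atoms each: C1 and C11 joined by a double bond, C4 and C10 joined by a double bond, and the lactone unit of the carbonyl carbon C7 and the ring oxygen O9. C5 bears one hydrogen and C7. C6 bears a methyl group and O9. C10, bonded to C6, carries a hydroxymethyl group. The bridge of C7 and O9 leaves as carbon dioxide, `O=[C:7]=[O:9]`, and C7-O9 rises to a double bond. The carbocycle of C5, C1, C11, C6, C10 and C4 is now a benzene ring in `C[c:6]1[cH:11][cH:1][cH:5][cH:4][c:10]1CO`, its C5 bearing only a hydrogen and its C6 only the methyl group. The geometries come from B3LYP-D3(BJ)/def2-SVP; the barriers, electronic energies in the gas phase, count from the reactant at its lowest located minimum. -0.5 kcal/mol: by so much this step's barrier moves from M06-2X/def2-TZVP, 17.4 kcal/mol, to ωB97M-V/def2-TZVP, 16.9 kcal/mol. Among the 357 steps of its class computed alike the median move is -0.4 kcal/mol; between -0.7 kcal/mol and -0.1 kcal/mol lie eight of ten: this step lies inside that span. Add the class's median to a barrier at M06-2X/def2-TZVP: in eight of ten or more of these steps the sum lay within 0.3 kcal/mol of the barrier at ωB97M-V/def2-TZVP; on a next step of the class allow for as much. Left as it stands, this step's 17.4 kcal/mol at M06-2X/def2-TZVP lies 0.5 kcal/mol from its barrier at ωB97M-V/def2-TZVP; once the median is added the distance is 0.1 kcal/mol (the sum: 17.0 kcal/mol): within the allowance. This step is one of the 357 steps counted.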